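Bonds to make and break in `COC(=O)[C:9]1=[C:5](C(OC)OC)[CH2:8][S:7](=O)(=O)[CH2:3]1>>COC(=O)[C:9]([C:5](C(OC)OC)=[CH2:8])=[CH2:3].O=[S:7]=O`: no bond between separate atoms is made, and two bonds go. C8-S7 breaks and C3-S7 breaks, and S7 leaves with its two oxygens as sulfur dioxide, a small separate molecule. The reactant is a cyclic sulfone: a five-membered ring of four carbons and one sulfur, with one carbon-carbon double bond in the ring. S7 carries two doubly bonded oxygens and is bonded to the methylene carbons C3 and C8, each of which has two hydrogens and no substituent. C3 is joined to C9 and C8 to C5, and C5 and C9 share the ring double bond. C9 bears a methyl ester, attached through its carbonyl carbon. C5 bears a dimethoxymethyl group, whose carbon has one hydrogen and two methoxy groups. The organic product is an open-chain diene, and the ring is gone. C8-C5 rises to a double bond, C9-C3 rises to a double bond, and C5-C9 drops to a single bond. C3 and C8 are now terminal methylene carbons with no bond to sulfur.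

We have computed 32 reactions of this reaction's class ourselves and counted them into a card (a summary in numbers, counted over reactions of one class); as drawn, each of them is a cheletropic loss of sulfur dioxide from a 3-sulfolene to a diene; without exception they start from a 3,4-disubstituted 3-sulfolene with a methoxy, methoxycarbonyl, phenyl or trifluoromethyl group on a double-bond carbon of the ring; in all they have 14 to 20 non-hydrogen atoms. Among the card's reactions the group on the other double-bond carbon changes. At ωB97M-V/def2-TZVP//B3LYP-D3(BJ)/def2-SVP in the gas phase, all energies are electronic; a barrier counts from the minimum at the reactant end of the path. 33.7 kcal/mol is the card's median barrier, and 33.2 kcal/mol to 35.6 kcal/mol holds eight of ten of its barriers. On its own members, one left out at a time, the card's estimate errs by 1.3 kcal/mol on the mean and stays within two kcal/mol for 81% of them. The card's estimate for this reaction, made without it, comes to 33.7 kcal/mol. Computed, this reaction's barrier comes to 33.3 kcal/mol. Held against the range that eight in ten of the card's barriers fill, this barrier lies at its lower edge, within 0.1 kcal/mol of that end. The estimate came out 0.4 kcal/mol too high, a miss smaller than the card's mean error of 1.3 kcal/mol. The two breaking bonds go by length on the card: the shorter of each reaction with the shorter ones, the longer with the longer; at the saddle point, for the shorter breaking bond (C3-S7 here) the card's middle eight tenths run from 2.09 Å to 2.30 Å, the card's estimate is 2.22 Å, the calculated length 2.31 Å; for the longer breaking bond (C8-S7 here) the card's middle eight tenths run from 2.35 Å to 2.45 Å, the card's estimate is 2.41 Å, the calculated length 2.33 Å.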